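What does this nitroalkane do in the step drawn here, and how high is its barrier?

Take the groups on the reacting atoms from the drawing: `C[C:1](C)([CH2:6]C1CCCC1)[N+:5](=[O:9])[O-:2]>>C[C:1](C)=[CH:6]C1CCCC1.[N:5](=[O:9])[OH:2]`. The step drawn here, read from left to right, is a five-centre loss of nitrous acid from a nitroalkane.

In the reactant `C[C:1](C)([CH2:6]C1CCCC1)[N+:5](=[O:9])[O-:2]`, C1 is bonded to two methyl groups, the nitrogen N5 and the methylene carbon C6. C6 carries two hydrogens, H6 among them, and a cyclopentyl ring. N5 has a positive formal charge, with a double bond to O9 and a single bond to O2, and O2 has the negative formal charge.

Now the changes. The C1-N5 bond breaks. The H6-C6 bond breaks too, and H6-O2 forms, with H6 passing from carbon to oxygen. C6-C1 rises to a double bond.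

Two molecules stand on the right. One is the alkene `C[C:1](C)=[CH:6]C1CCCC1`, whose new double bond joins C1, with its two methyl groups, to C6, which now bears one hydrogen and the cyclopentyl ring. The other is nitrous acid `[O:9]=[N:5][OH:2]`, neutral as drawn, with the former H6 on O2.

In the steps of this class one molecule passes through the saddle point; either barrier is a height above the reactant at its lowest located minimum; energies, harmonic frequencies and geometries are from B3LYP-D3(BJ)/def2-SVP, gas phase. No vibration is ever at rest; what all of them keep at absolute zero is the zero-point energy, and its change enters the barrier. -5.6 kcal/mol: that is the correction of this step, whose barrier is 42.8 kcal/mol in electronic energy and 37.2 kcal/mol with zero-point energy. With 94 of the class's steps counted the median correction is -5.3 kcal/mol; four in five range from -5.5 kcal/mol to -4.9 kcal/mol; the step told here lies under that range. An estimate for a further step of the class: its electronic barrier with 5.3 kcal/mol taken off, give or take 0.4 kcal/mol; at least four counted steps in five bear that out. Tried on this step: 42.8 kcal/mol with 5.3 kcal/mol taken off comes to 37.5 kcal/mol; the calculation gives 37.2 kcal/mol: 0.3 kcal/mol off, inside the margin; the margin is the greater distance from the median to an end of the range, so a step past the end nearer the median may still fall inside it.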